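`FC(F)(F)[C:8]1=[C:4](Oc2ccccc2)[C@@H:7]2CC[C@H:6]1[C:2]2=[O:3]>>[O+:3]#[C-:2].FC(F)(F)[C:8]1=[CH:6]CC[CH:7]=[C:4]1Oc1ccccc1`

`Fc1cccc([C:4]2=[C:8](C(F)(F)F)[C@@H:6]3CC[C@H:7]2[C:2]3=[O:3])c1>>[O+:3]#[C-:2].Fc1cccc([C:4]2=[CH:7]CC[CH:6]=[C:8]2C(F)(F)F)c1`

As drawn, from left to right, either reaction is a cheletropic loss of carbon monoxide from a cyclic ketone to a diene.

One change separates the two structures: the group on C4. In the phenoxy member, C4 carries a phenyl ring through an oxygen atom. In the 3-fluorophenyl member, C4 is bonded directly to a ring carbon of a benzene ring, with a fluorine atom meta to that carbon. The rest of the drawing is the same for both members.

Each reactant is a bicyclic ketone. A six-membered carbon ring runs through C4, C8, C6, two methylene carbons and C7. C4-C8 is the double bond of that ring, and C8 carries a trifluoromethyl group. C6 and C7 are the bridgeheads, each with one hydrogen, and the carbonyl carbon C2, bearing O3, spans them as a one-atom bridge.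

Two bonds break, C7-C2 and C6-C2, and no new bond between separate atoms forms. C2 and O3 leave as carbon monoxide, and C2-O3 rises from a double to a triple bond. In the ring, C4-C8 drops to a single bond, while C7-C4 and C8-C6 each rise to a double bond.

The changed group therefore sits on an atom that keeps all its neighbours. C4 is bonded directly to C7, one of the two atoms that part from C2.

The products are carbon monoxide and a six-membered ring diene, with the two methylene carbons still in the ring, the changed group on C4 and the trifluoromethyl group on C8.

Either member's barrier starts from the reactant at its lowest located minimum; a gap is called only where it is larger than 1.0 kcal/mol; the kind of energy and the level stay the same throughout: electronic energy, at B3LYP-D3(BJ)/def2-SVP; the energies in both media rest on the geometries optimised in the gas phase.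

In the gas phase the calculation gives 34.0 kcal/mol for the phenoxy member and 35.4 kcal/mol for the 3-fluorophenyl member; the gap is 1.4 kcal/mol, and the lower barrier is the phenoxy member's.

For the phenoxy member the barrier in a conductor-like polarizable continuum model of acetonitrile is 34.7 kcal/mol, for the 3-fluorophenyl member it is 36.8 kcal/mol: the two lie 2.1 kcal/mol apart, and the phenoxy member has the lower barrier.

Between the gas phase and the conductor-like model of acetonitrile the two barriers move by +0.7 kcal/mol (the phenoxy member) and +1.4 kcal/mol (the 3-fluorophenyl member): the gap (the 3-fluorophenyl member's barrier less the phenoxy member's) goes from +1.4 kcal/mol to +2.1 kcal/mol and so moves by 0.7 kcal/mol.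

Among 320 counted pairs that 264 reactions of the class form, a barrier's move has a median size of 2.0 kcal/mol, a gap's move one of 0.3 kcal/mol, and eight of ten gaps move by no more than 0.6 kcal/mol; counted over the 131 pairs whose gap is called in the gas phase: the same order in the conductor-like model of acetonitrile in 116, the other order in none, too close to call in 15; this pair is one of those counted.

If a further pair of this class is in question, the gap in the conductor-like model of acetonitrile is usually found within 0.6 kcal/mol of the gap in the gas phase; the barriers themselves move at least twice as far: 2.0 kcal/mol in the median against 0.3 kcal/mol; what is counted is how the change of medium carries through a pair, not the error of the continuum model.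

This pair's gap moves by 0.7 kcal/mol, beyond the 0.6 kcal/mol that eight of ten keep; the phenoxy member has the lower barrier in the gas phase and in the conductor-like model of acetonitrile alike: the order holds.

How often such an estimate holds was counted on some computed cases of the class; for further cases it may hold less often.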